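A first look goes to the boron atom and to its neighbours on either side of the arrow: `C[B:4](C)[CH2:8]/[CH:6]=[CH:5]\c1ccc(F)cc1>>C[B:4](C)[C@H:5](c1ccc(F)cc1)[CH:6]=[CH2:8]`. As drawn, from left to right, this step is a 1,3-borotropic shift of an allylboron compound. The forecaster thought first of the empty p orbital on trivalent boron. The forecaster reasoned that boron could reach the pi bond while still partly bonded to C8. The forecaster pictured a compact bridged transition state with boron roughly equidistant from C5 and C8.

What should set the height of the barrier? The forecaster reasoned that the aryl ring would lose its conjugation with the alkene in the product and that boron would end on a secondary carbon. The forecaster expected this to make the step somewhat endothermic and to push the barrier up. Against that, the cis arrangement of the aryl group and the boryl-bearing methylene should be relieved in the product. The developing partial charge on C5 should also spread into the fluoroaryl ring. The forecaster concluded that these effects would partly offset each other.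

What of the geometry? Both partial bonds to boron should be long at the bridged structure. The forecaster expected the forming bond to the secondary benzylic carbon C5 to be slightly longer than the breaking bond to the primary carbon C8. The forecaster reasoned that the bridged structure would be nearly symmetric and that the endothermicity would shift it only slightly toward product. The forecaster concluded that the transition state would be central.

What has to be known first is where the two bonds to boron begin and end. The breaking bond starts as B4-C8 at 1.59 Å at the reactant end of the path. The forming bond ends as B4-C5 at 1.60 Å at the product end of the path. How stretched are they at the saddle point? On the forming side the optimised structure has B4-C5 at 1.83 Å at the transition state. The forecast of 2.18 Å for B4-C5 is 0.35 Å longer than the calculated value. On the breaking side the computed geometry has B4-C8 at 1.88 Å. The forecast of 2.08 Å for B4-C8 is 0.20 Å longer than the calculated value. Which of the two is the tighter contact? B4-C5 at the transition state, 1.83 Å, is shorter than B4-C8, 1.88 Å.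

Distances alone are a single measure, and a sceptic asks for a second one. Bond orders are Wiberg bond orders in the IAO basis and charges are IAO charges, at B3LYP-D3(BJ)/def2-SVP. The saddle point carries B4-C5 with a bond order of 0.58 at the transition state and B4-C8 with a bond order of 0.53. The carbon chain carries C8-C6 with a bond order of 1.32 and C6-C5 with a bond order of 1.21. Set against the two ends of the path, B4-C5 has made 60% of its change in bond order, and B4-C8 has made 47% of its change in bond order. On average the two forming and breaking bonds stand at 54% of their change in bond order. The blind forecast that the transition state would be central holds: this is a central transition state. How many stages does the change take? Along the path the bonds change in one stage.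

What happens to the charges on the atoms that boron leaves and on boron itself? Boron goes from B4 with a charge of 0.35 e at the reactant end of the path to B4 with a charge of 0.20 e at the transition state. The carbon it departs from goes from C8 with a charge of -0.38 e at the reactant end of the path to C8 with a charge of -0.30 e at the transition state.

That leaves the energies, and they need their terms stated. Here barriers are counted from the minimum at the reactant end of the path; unless something else is named they are given in electronic energy, in the gas phase, at ωB97M-V/def2-TZVP//B3LYP-D3(BJ)/def2-SVP. How far apart do the two ends of the path lie? The calculation gives a reaction energy in electronic energy between the minima at the two ends of the path at ωB97M-V/def2-TZVP//B3LYP-D3(BJ)/def2-SVP in the gas phase that comes to 3.4 kcal/mol. And how high is the climb itself? It comes out as a barrier of 13.2 kcal/mol in electronic energy above the minimum at the reactant end of the path at ωB97M-V/def2-TZVP//B3LYP-D3(BJ)/def2-SVP in the gas phase. The blind forecast of 15.0 kcal/mol for the barrier in electronic energy above the minimum at the reactant end of the path at ωB97M-V/def2-TZVP//B3LYP-D3(BJ)/def2-SVP in the gas phase lies 1.8 kcal/mol over the calculated value and counts as a hit.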